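As drawn, the two reactions pair one alkyne, `[CH:1]#[C:2]C(F)(F)F`, with two diazo compounds, `CC(=O)[CH:8]=[N+:9]=[N-:6]` and `[N-:6]=[N+:9]=[CH:8]c1ccccc1`. The acetyl member and the phenyl member differ only in the group on C8, the diazo carbon. That carbon gains a bond to C2, the alkyne carbon bearing the trifluoromethyl group, and the varied group therefore sits directly on a reacting atom. The terminal nitrogen N6 gains a bond to C1, the alkyne carbon that carries hydrogen. The product `CC(=O)[C@@H:8]1[N:9]=[N:6][CH:1]=[C:2]1C(F)(F)F` holds a five-membered ring of C8, N9, N6, C1 and C2.

The forecaster reasoned that the trifluoromethyl group would make the triple bond electron-poor and that the alkyne would want an electron-rich diazo partner. The forecaster argued that the acetyl group would pull electron density out of C8 and lower the occupied orbital of the diazo unit. It reasoned that the stabilised starting dipole would also have to give up that conjugation on the way to the transition state. It expected the phenyl group to leave that orbital higher and the starting dipole less stabilised. The forecaster concluded that the phenyl member would have the lower barrier, and it guessed a size for the gap.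

Barriers are counted from the separated molecules; unless something else is named they are given in electronic energy, in the gas phase, at ωB97M-V/def2-TZVP//B3LYP-D3(BJ)/def2-SVP. For the direction of the effect, the blind forecast that the phenyl member would have the lower barrier holds: the barrier in electronic energy above the separated molecules at ωB97M-V/def2-TZVP//B3LYP-D3(BJ)/def2-SVP in the gas phase for the acetyl member, 16.1 kcal/mol, is higher than that for the phenyl member, 10.2 kcal/mol. The blind forecast of 5.0 kcal/mol for the gap by which the phenyl member would lie below the other, both barriers taken in electronic energy above the separated molecules at ωB97M-V/def2-TZVP//B3LYP-D3(BJ)/def2-SVP in the gas phase, came out 0.9 kcal/mol too small, which counts as a hit. In the calculation, the barrier in electronic energy above the separated molecules at ωB97M-V/def2-TZVP//B3LYP-D3(BJ)/def2-SVP in the gas phase of the acetyl member lies 5.9 kcal/mol above that of the phenyl member. The barrier in electronic energy above the separated molecules at B3LYP-D3(BJ)/def2-SVP in the gas phase for the acetyl member, 11.2 kcal/mol, is higher than that for the phenyl member, 6.4 kcal/mol.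

The transition states remain. The bond to ask about at the varied position is C8-C2, then N6-C1 at the other end of the diazo unit. The bond orders are of Wiberg's kind, in the IAO basis and the charges are IAO charges, at B3LYP-D3(BJ)/def2-SVP. Across the pair, the transition state is early in both members. For the forming bonds and the alkyne carbons, the two members are about the same in the share of its change in bond order that C8-C2 has made, the share of its change in bond order that N6-C1 has made, the charge on C2 and the charge on C1, all at the transition state. Looking at one bond against the other, C8-C2 and N6-C1 are about equally far along at the transition state of the phenyl member. Where the step ends, the reaction energy in electronic energy between the separate, relaxed molecules of the two sides at ωB97M-V/def2-TZVP//B3LYP-D3(BJ)/def2-SVP in the gas phase for the phenyl member, -57.7 kcal/mol, is lower than that for the acetyl member, -50.8 kcal/mol.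

The charges at the two ends of the diazo unit remain. On the carbon that carries the varied group, the charge on C8 at the transition state of the acetyl member, -0.18 e, is more negative than that at the transition state of the phenyl member, -0.12 e. At the terminal nitrogen, the charge on N6 at the transition state of the acetyl member, -0.03 e, is more positive than that at the transition state of the phenyl member, -0.08 e. Does the charge on N6 at the transition state go along with the barrier here?

In this pair the lower barrier in electronic energy above the separated molecules at ωB97M-V/def2-TZVP//B3LYP-D3(BJ)/def2-SVP in the gas phase goes with the more negative charge on N6 at the transition state.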